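Look at this step with me: `C=C(C)[N:6]=[C:3]=C.[CH4:5]>>C=C(C)[NH:6][C:3](=C)[CH3:5]`. The forecaster reasoned that a carbon-hydrogen bond of the small molecule would add across the carbon-nitrogen double bond of the large one, in one cyclic transition state with every changing bond partly made. Partner A is `[CH4:5]`, which bears C5 and H5, and partner B is `C=[C:3]=[N:6]C(=C)C`, which bears C3 and N6.

What can you read off the drawing? C3 is the central carbon of the cumulene, doubly bonded to N6 on one side and to a methylene end on the other. C5-C3 forms, N6-H5 forms, C5-H5 breaks, and N6-C3 drops to a single bond. The methylene end stays on C3 in the product, next to the new methyl group, and the former H5 sits on N6. The reacting atoms form a ring of four atoms at the transition state.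

How hard should this be? The forecaster thought C3 a reasonable acceptor, with N6 ready to take up the hydrogen. The forecaster judged partner A the worst possible choice: a strong, unpolarised carbon-hydrogen bond, and a methyl carbon with nothing to stabilise any charge it might develop. The forecaster reasoned that a four-centre transition state would also be geometrically awkward. The forecaster concluded that the barrier should stand above those of typical pericyclic steps.

And where on the path would the transition state lie? The forecaster reasoned that trading a weak pi bond and a carbon-hydrogen bond for a new carbon-carbon bond and a nitrogen-hydrogen bond would release a lot of energy. That release should pull the transition state earlier than the barrier alone would suggest, and that should leave it central. At such a point C5-C3 should still be long, and C5-H5 should be clearly stretched.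

Now leave the forecast and open the calculation. Take the new carbon-carbon bond to begin with: the computed path has C5-C3 measuring 1.51 Å at the product end of the path and C5-C3 measuring 1.85 Å at the transition state. The forecast of 2.15 Å for C5-C3 was 0.30 Å too long. What of the bond that breaks? The path starts with C5-H5 measuring 1.10 Å at the reactant end of the path and reaches C5-H5 measuring 1.28 Å at the transition state. The forecast of 1.45 Å for C5-H5 was 0.17 Å too long. The hydrogen's new bond to nitrogen appears on the path with N6-H5 measuring 1.46 Å and N6-H5 measuring 1.01 Å at the product end of the path.

How far has each bond come? You need a scale for that, and here it is: bond orders are Wiberg bond orders in the IAO basis and charges are IAO charges, at B3LYP-D3(BJ)/def2-SVP. The optimised structure has C5-C3 with a bond order of 0.55 at the transition state, C5-H5 with a bond order of 0.40 and N6-H5 with a bond order of 0.26. The old double bond appears as N6-C3 with a bond order of 1.41. Now turn those orders into progress: C5-C3 has covered 54% of the way to its product bond order, C5-H5 has covered 59% of the way to its product bond order and N6-H5 has covered 28% of the way to its product bond order. Follow the hydrogen on its route between the two heavy atoms: C5-H5 is further along than N6-H5 at the transition state. Across the ring, the three forming and breaking bonds have made 47% of their change in bond order on average at the transition state. So where does the saddle point stand? The blind forecast that the transition state would be central holds: this is a central transition state. Are there any intermediates to look for? The path has a single stage.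

What passes between the two molecules on the way up? Partner A has given up 0.33 e of charge at the transition state. For the frontier orbitals, the gap from the HOMO of partner A to the LUMO of partner B at B3LYP-D3(BJ)/def2-SVP, 9.6 eV, is larger than the gap from the HOMO of partner B to the LUMO of partner A at B3LYP-D3(BJ)/def2-SVP, 8.2 eV.

Finally, what does the climb cost? What follows is electronic energy at ωB97M-V/def2-TZVP on geometries from B3LYP-D3(BJ)/def2-SVP in the gas phase wherever nothing else is named, with each barrier counted from the separated molecules. Start with the price of bending each molecule into its transition-state shape: the electronic distortion energy of partner A at B3LYP-D3(BJ)/def2-SVP in the gas phase, 25.7 kcal/mol, is smaller than that of partner B, 39.5 kcal/mol. Put the terms side by side and you see the whole bill: the 25.7 kcal/mol of electronic energy to distort partner A, the 39.5 kcal/mol of electronic energy to distort partner B and the electronic interaction energy of 12.4 kcal/mol between them add up to the barrier of 77.6 kcal/mol in electronic energy above the separated molecules at B3LYP-D3(BJ)/def2-SVP in the gas phase. The figure for the climb at the home level of this lecture is a barrier of 80.1 kcal/mol in electronic energy above the separated molecules at ωB97M-V/def2-TZVP//B3LYP-D3(BJ)/def2-SVP in the gas phase. The blind forecast of 52.0 kcal/mol for the barrier in electronic energy above the separated molecules at ωB97M-V/def2-TZVP//B3LYP-D3(BJ)/def2-SVP in the gas phase was 28.1 kcal/mol too low.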